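`[CH2:6]=[NH+:4][CH2-:9].C[Si](C)(C)OC[C:7]#[CH:5]`

Five atoms make up the ring in which the bonds change: C6, N4 and C9 from the ylide, C5 and C7 from the alkyne. The step as drawn is `[CH2:6]=[NH+:4][CH2-:9].C[Si](C)(C)OC[C:7]#[CH:5]>>C[Si](C)(C)OC[C:7]1=[CH:5][CH2:6][NH:4][CH2:9]1`. As drawn, from left to right, this step is a 1,3-dipolar cycloaddition of an azomethine ylide to an alkyne.

In the ylide, C6 is a methylene end joined to N4 by a double bond. N4 carries a hydrogen and the formal positive charge. C9 is the other methylene end, joined to N4 by a single bond, and it carries the formal negative charge. In the alkyne, C5 is the terminal carbon and bears a hydrogen. C7 is the inner carbon of the triple bond, and it bears a methylene group whose oxygen is bonded to the silicon of a trimethylsilyl group.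

Two bonds form: C6-C5 joins one methylene end to the terminal carbon, and C9-C7 joins the other methylene end to the inner carbon. With them the ring closes. C6-N4 drops to a single bond, and C5-C7 drops to a double bond. The drawn product carries neither formal charge. Its ring holds four carbons and one nitrogen, and the side chain stands on C7, at one end of the ring's double bond.

What follows is electronic energy at B3LYP-D3(BJ)/def2-SVP in the gas phase, with each barrier counted from the complex of the two partners, wherever nothing else is named. Bond orders are Wiberg bond orders in the IAO basis and charges are IAO charges. The pairs to look at on the path are C6 with C5 and C9 with C7. Once 1% of the stretch of the path in which the bonds change lies behind, the electronic energy at B3LYP-D3(BJ)/def2-SVP in the gas phase has come to 1.0 kcal/mol above the complex of the two partners; C6-C5 measures 2.77 Å (bond order 0.09), C9-C7 measures 2.77 Å (0.08).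

How high is the climb from the complex to the transition state? The climb comes out as a barrier of 1.8 kcal/mol in electronic energy above the complex of the two partners at B3LYP-D3(BJ)/def2-SVP in the gas phase. Beside it stands a barrier of 2.7 kcal/mol in electronic energy above the complex of the two partners at ωB97M-V/def2-TZVP//B3LYP-D3(BJ)/def2-SVP in the gas phase.

Where on the stretch does the transition state lie? The transition state comes at 22% of the stretch of the path in which the bonds change. Judged by how far the bond changes have come at the transition state, 16% on average (under 40% early, over 60% late), the transition state is early; the per cent of the stretch says where it lies on the way, which is another measure.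

Which of the two new bonds has come further at the transition state? C6-C5 and C9-C7 are about equally far along at the transition state.

The bonds to read again are C6-C5 and C9-C7. Once 25% of the stretch of the path in which the bonds change lies behind, the electronic energy at B3LYP-D3(BJ)/def2-SVP in the gas phase has come to 1.8 kcal/mol above the complex of the two partners; C6-C5 measures 2.49 Å (bond order 0.23), C9-C7 measures 2.51 Å (0.20). The point at 25% of that stretch is not the path's end: its energy stands 81.6 kcal/mol above the minimum at the product end of the path. The calculation gives a reaction energy of -79.8 kcal/mol in electronic energy between the minima at the two ends of the path at B3LYP-D3(BJ)/def2-SVP in the gas phase.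

Do C6-C5 and C9-C7 change together or one after the other? Along the path C6-C5 and C9-C7 change together. C6-C5 is half changed at 49% of the stretch of the path in which the bonds change, and C9-C7 is half changed at 51% of that stretch. The path runs in one stage.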